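`C/[CH:5]=[CH:7]/[CH-:2][N+:6](C1CCCC1)=[CH2:1]`

Which bonds have to be made and broken at C1 and C5? Read them off the reaction as drawn: `C/[CH:5]=[CH:7]/[CH-:2][N+:6](C1CCCC1)=[CH2:1]>>C[C@H:5]1[CH2:1][N:6](C2CCCC2)[CH:2]=[CH:7]1`. The step drawn here, read from left to right, is a 1,5-electrocyclisation of a C-vinyl azomethine ylide.

On the left you have an open chain with two formal charges, a plus on N6 and a minus on C2. N6 carries a cyclopentyl group and is double-bonded to C1, a methylene end. C2 bears one hydrogen and is joined to C7, and C7 is double-bonded to C5, which bears a methyl group and one hydrogen. On the right you have a neutral molecule with a five-membered ring that holds one nitrogen. What is new there? C1-C5 forms, and this bond closes the ring. What is gone? As drawn, no bond breaks outright, and both formal charges have disappeared. N6-C1 drops to a single bond, C7-C5 drops to a single bond, and C2-C7 rises to a double bond. And what do you find at the reacting atoms on the product side? C1 is a ring methylene. C5 holds four different partners, the methyl group, one hydrogen, C1 and C7, and the product is drawn with one configuration at that centre.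

The energies are electronic, in the gas phase; by reaction energy is meant the difference between the reactant and the product, each at its lowest located minimum; the two levels differ in how the energy is computed, not in the structures: the geometries are those of B3LYP-D3(BJ)/def2-SVP. At B3LYP-D3(BJ)/def2-SVP this step's reaction energy is -35.4 kcal/mol; at B3LYP-D3(BJ)/def2-TZVP it is -33.3 kcal/mol, a shift of +2.1 kcal/mol. Over 169 counted steps of this class, shifts run from +2.3 kcal/mol to +3.8 kcal/mol in eight cases of ten, with a median of +2.8 kcal/mol; among those counted, this step lies under that span. Given a further step of the class, the reaction energy at B3LYP-D3(BJ)/def2-TZVP is estimated as the one at B3LYP-D3(BJ)/def2-SVP plus 2.8 kcal/mol, give or take 1.0 kcal/mol (how far that span reaches from its median); it is the shift's spread that the margin measures: how near either level comes to the true value is another matter. On this step: -35.4 kcal/mol plus 2.8 kcal/mol gives -32.6 kcal/mol, against -33.3 kcal/mol at B3LYP-D3(BJ)/def2-TZVP, 0.7 kcal/mol away, inside the margin; taken over unchanged, the value at B3LYP-D3(BJ)/def2-SVP would lie 2.1 kcal/mol from the one at B3LYP-D3(BJ)/def2-TZVP; since the margin is the span's longer side, a step beyond the end nearer the median can still lie inside it. On the same geometries the more reliable ωB97M-V/def2-TZVP gives this step a reaction energy of -44.0 kcal/mol.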